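On seeing the two structures, the forecaster thought of a shift of one group from an atom to its neighbour. Put them side by side yourself: the reactant `[H]/N=[CH:3]\[CH2:1][N:9]=[O:7]` and the product `[H]/N=[CH:3]\[N+:9]([O-:7])=[CH2:1]`. In the reactant, C3 is the carbon of the imine group and is bonded to the methylene carbon C1, which in turn carries the nitroso nitrogen N9. In the product, C3 sits on N9. So C1-C3 breaks and C3-N9 forms, and both changes involve C3.

What would the saddle point look like? The forecaster reasoned that C3 would have to bridge C1 and N9 at once, in a three-membered arrangement. The forecaster thought that the imine pi system on C3 could spread over the two partial bonds. It reasoned that the nitroso group could take up electron density as the new bond to nitrogen appears.

Where between the two sides would the transition state stand? The forecaster judged the product to be the more stable side, and it thought that this should pull the saddle point toward the reactant. The forecaster argued that the cyclic, symmetrical character of such a shift would outweigh that pull, so a central transition state was expected. Both partial bonds were expected to be stretched beyond ordinary single bonds, and the one to nitrogen was guessed to be the longer.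

How high would the barrier be? The forecaster reasoned that a three-centre geometry in a closed-shell molecule should be demanding, and its guess for the barrier was set on those grounds.

Now you can turn to the calculation.

The RGD1 data set reports no path followed from this saddle point at a DFT level; it assigned the saddle point to this reaction with a trained classifier. The saddle point and the energies are the set's: electronic energies at B3LYP-D3/TZVP in the gas phase, each side as the set optimised it. Ours, at B3LYP-D3(BJ)/def2-SVP on the set's geometries, are the bond orders (Wiberg, IAO basis) and the IAO charges. The direction told here is the opposite of the one that the set lists, and the barrier at the set's level is counted from the set's own energies of the saddle point and of the side told here as the reactant.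

Look at the three-membered ring of C1, C3 and N9, and take the breaking bond as your opening question. The optimised saddle point has C1-C3 measuring 1.97 Å at the transition state. On this distance, the forecast of 1.92 Å for C1-C3 came out 0.05 Å too short, which counts as a hit. And the new bond to nitrogen? The same structure shows C3-N9 measuring 1.81 Å. The forecast of 2.00 Å for C3-N9 came out 0.19 Å too long.

Lengths are one thing; what do the bond orders say? You find C1-C3 with a bond order of 0.42 and C3-N9 with a bond order of 0.44. The two bonds that only change their order can be read beside them: C1-N9 with a bond order of 1.31 and N9-O7 with a bond order of 1.49.

How far has each of the two main bonds changed? As shares of the whole change: C1-C3 has made 55% of its change in bond order, and C3-N9 has made 48% of its change in bond order. For the pair, the two forming and breaking bonds have made 51% of their change in bond order on average. As to the position of the transition state, the blind forecast that the transition state would be central holds: the saddle point is central.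

That leaves the energies. Between the two sides the calculation gives a reaction energy of -8.7 kcal/mol. For the way back there is a 47.1 kcal/mol reverse barrier above the product. And the number you have been waiting for? The shift of C3 has a barrier above the reactant that comes to 38.4 kcal/mol. Here the blind forecast of 38.0 kcal/mol for the barrier came out 0.4 kcal/mol too low, which counts as a hit.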